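`C[O:9][C:3](C)(C)[CH:5](N)[CH3:4]`

Notes on one step. C3 carries the methoxy oxygen O9, two methyl groups and its link to C5. C5 carries a hydrogen, the amino group and the methyl carbon C4. The step as drawn: `C[O:9][C:3](C)(C)[CH:5](N)[CH3:4]>>C[O:9][CH:5](N)[C:3](C)(C)[CH3:4]`. C3-O9 and C5-C4 break, C3-C4 and C5-O9 form, and the reacting atoms make a ring of four atoms at the transition state.

From the structures one would expect the methoxy oxygen to bridge the two carbons with ease, whereas a bridging methyl should be poorly stabilised. The forecaster reasoned that tertiary C3 would tolerate positive character as C3-O9 loosened. The forecaster expected C3-O9 to change first and C5-O9 to change after it. Only with the oxygen nearly bridged should C4 begin its own migration, and C5-O9 and C3-C4 should close in the descent. That should make a path in two stages through one transition state. The forecaster judged that the saddle would hold a carbon partly carbocation-like and partly pentacoordinate. Tertiary C3 and the amine on C5 should lower the barrier. The forecaster expected the product to lie near the reactant in energy, so the transition state should sit central along the path.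

A convention for these notes: barriers are counted from the minimum at the reactant end of the path; unless something else is named they are given in electronic energy, in the gas phase, at B3LYP-D3(BJ)/def2-SVP. For the bonds, the bond orders are of Wiberg's kind, in the IAO basis and the charges are IAO charges.

Start with the two breaking bonds, C3-O9 and C5-C4: at 1% of the stretch of the path in which the bonds change the electronic energy at B3LYP-D3(BJ)/def2-SVP in the gas phase is 29.8 kcal/mol above the minimum at the reactant end of the path, with C3-C4 at 2.46 Å (bond order 0.01), C5-O9 at 2.53 Å (0.01), C5-C4 at 1.68 Å (0.93), C3-O9 at 1.70 Å (0.80).

Where does the transition state lie? The transition state comes at 42% of the stretch of the path in which the bonds change. The blind forecast that the transition state would be central holds: judged by how far the bond changes have come at the transition state, 47% on average (under 40% early, over 60% late), the transition state is central; the per cent of the stretch says where it lies on the way, which is another measure.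

How many stages does the path run in? The blind forecast that the path would run in two stages does not hold: the path has a single stage.

Which carbon-oxygen bond moves first? The forecast that C3-O9 would change before C5-O9 along the path holds: along the path C5-O9 lags behind C3-O9. And how far apart do the two bonds at O9 sit along the path? C3-O9 is half changed at 29% of the stretch of the path in which the bonds change, and C5-O9 is half changed at 71% of that stretch.

How high is the saddle point? The calculation gives a 90.9 kcal/mol barrier in electronic energy above the minimum at the reactant end of the path at ωB97M-V/def2-TZVP//B3LYP-D3(BJ)/def2-SVP in the gas phase. Beside it stands an 85.1 kcal/mol barrier in electronic energy above the minimum at the reactant end of the path at B3LYP-D3(BJ)/def2-SVP in the gas phase. The blind forecast of 50.0 kcal/mol for the barrier in electronic energy above the minimum at the reactant end of the path at B3LYP-D3(BJ)/def2-SVP in the gas phase was 35.1 kcal/mol too low.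

Now the forming bonds, C3-C4 and C5-O9: at 99% of the stretch of the path in which the bonds change the electronic energy at B3LYP-D3(BJ)/def2-SVP in the gas phase is 12.9 kcal/mol above the minimum at the reactant end of the path, with C3-C4 at 1.55 Å (bond order 0.99), C5-O9 at 1.75 Å (0.70), C5-C4 at 2.48 Å (0.01), C3-O9 at 2.50 Å (0.01). At 99% of that stretch the path is not yet at its end: the energy there lies 16.4 kcal/mol above the minimum at the product end of the path. Last comes a reaction energy in electronic energy between the minima at the two ends of the path at B3LYP-D3(BJ)/def2-SVP in the gas phase that comes to -3.5 kcal/mol.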